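On seeing `C1CC1[N+:2](=[CH2:4])[O-:6].C[C:1](C)=[CH:5]C(=O)C(F)(F)F>>C[C:1]1(C)[CH2:4][N:2](C2CC2)[O:6][C@@H:5]1C(=O)C(F)(F)F`, the forecaster reasoned that the two methyl groups on C1 would hold back the new bond to C4. The step drawn here, read from left to right, is a 1,3-dipolar cycloaddition of a nitrone to an alkene. Partner A is `[CH2:4]=[N+:2]([O-:6])C1CC1`, which bears N2, C4 and O6, and partner B is `C[C:1](C)=[CH:5]C(=O)C(F)(F)F`, which bears C1 and C5. As drawn, C4-C1 and O6-C5 are the two new bonds, while C4-N2 and C1-C5 each drop to a single bond. The product holds a five-membered ring of C1, C4, N2, O6 and C5. C5 bears the trifluoroacetyl group, and N2 bears the cyclopropyl group.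

The forecaster judged the nitrone oxygen the more nucleophilic terminus and expected it to reach for C5. It reasoned that C4 would have to build a quaternary centre at C1. C4-C1 was thought to stay clearly longer at the transition state than O6-C5. The forecaster argued that O6-C5 would be favoured both electronically and by a freer approach, but the electronic premise was mistaken: C1, not C5, is the electrophilic end of this alkene. The trifluoroacetyl group should lower the electronic barrier. The forecaster expected the new quaternary carbon and the loss of translational and rotational freedom to push the free-energy barrier upward. With one bond fairly advanced and the other still long, the transition state should sit roughly midway between reactants and product.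

Three questions now stand open: the height of the climb, the two lengths, and the look of the saddle point. The energies come first. Unless something else is named, barriers are counted from the separated molecules and given in free energy (low modes after Grimme, 1 atm), in the gas phase, at B3LYP-D3(BJ)/def2-TZVP//B3LYP-D3(BJ)/def2-SVP. The calculation begins with a barrier that comes to 5.1 kcal/mol above the separated molecules, in electronic energy at B3LYP-D3(BJ)/def2-SVP in the gas phase. Two continuum media test that electronic climb. Going from the gas phase to the SMD (solvation model based on density) continuum model of acetonitrile at B3LYP-D3(BJ)/def2-SVP, in electronic energy, moves the barrier, counted from the separated molecules, by 0.3 kcal/mol: the two values count as about the same. Going from the gas phase to the SMD (solvation model based on density) continuum model of toluene at B3LYP-D3(BJ)/def2-SVP, in electronic energy, raises the barrier, counted from the separated molecules, by 1.1 kcal/mol. Reshaping the partners has its price: the electronic distortion energy of partner B at B3LYP-D3(BJ)/def2-SVP in the gas phase, 16.5 kcal/mol, is larger than that of partner A, 11.2 kcal/mol. Against this stands an electronic interaction energy of -22.7 kcal/mol between the two distorted partners at the transition state at B3LYP-D3(BJ)/def2-SVP in the gas phase. Level after level on the same structures (the saddle point and the minima on both sides, from B3LYP-D3(BJ)/def2-SVP), the barrier in free energy (low modes after Grimme, 1 atm) above the separated molecules in the gas phase reads 21.1 kcal/mol at B3LYP-D3(BJ)/def2-SVP, 21.1 kcal/mol at B3LYP-D3(BJ)/6-31G(d), 28.3 kcal/mol at M06-2X/def2-TZVP, 27.7 kcal/mol at ωB97M-V/def2-TZVP and 26.7 kcal/mol at B3LYP-D3(BJ)/def2-TZVP. The blind forecast of 26.0 kcal/mol for the barrier in free energy (low modes after Grimme, 1 atm) above the separated molecules at B3LYP-D3(BJ)/def2-TZVP//B3LYP-D3(BJ)/def2-SVP in the gas phase lies 0.7 kcal/mol under the calculated value and counts as a hit. The step as a whole carries a reaction energy that comes to 3.2 kcal/mol between the separate, relaxed molecules of the two sides, in free energy (low modes after Grimme, 1 atm) at B3LYP-D3(BJ)/def2-TZVP//B3LYP-D3(BJ)/def2-SVP in the gas phase.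

The geometry of the new ring is the next matter. The optimised path offers C4-C1 measuring 1.56 Å at the product end of the path and C4-C1 measuring 1.93 Å at the transition state. The forecast of 2.35 Å for C4-C1 is 0.42 Å longer than the calculated value. The carbon-oxygen bond comes with O6-C5 measuring 1.43 Å at the product end of the path and O6-C5 measuring 2.47 Å at the transition state. The forecast of 2.05 Å for O6-C5 is 0.42 Å shorter than the calculated value.

What of the electrons at the saddle point? The charges are IAO charges and the bond orders are of Wiberg's kind, in the IAO basis, at B3LYP-D3(BJ)/def2-SVP. Between the two molecules, partner A has given up 0.15 e of charge at the transition state, and partner B has taken up 0.15 e of charge at the transition state. On the oxygen terminus the path runs from -0.52 e on O6 at the reactant end of the path to -0.40 e on O6 at the transition state. On the orbital side, the gap from the HOMO of partner B to the LUMO of partner A at B3LYP-D3(BJ)/def2-SVP, 6.7 eV, is larger than the gap from the HOMO of partner A to the LUMO of partner B at B3LYP-D3(BJ)/def2-SVP, 3.9 eV.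

How far have the bonds come? The computed structure carries a bond order of 0.52 for C4-C1 at the transition state and a bond order of 0.21 for O6-C5. The bonds present in the reactants stand at a bond order of 1.26 for C4-N2, a bond order of 1.33 for C1-C5 and a bond order of 1.32 for N2-O6. C4-C1 has made 54% of its change in bond order, and O6-C5 has made 21% of its change in bond order. On average the two forming bonds stand at 38% of their change in bond order. The same structure has a synchronicity of 0.56 at the transition state. Along the path O6-C5 lags behind C4-C1. The path runs in two stages through a single transition state, with no minimum between them. The blind forecast that the transition state would be central does not hold: this is an early transition state. With the geometries unchanged, a better level, ωB97M-V/def2-TZVP, gives this step a reaction energy of -9.9 kcal/mol in free energy. In free energy the step is therefore downhill, not uphill.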